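The structures as drawn, `CC(=O)/[CH:7]=[N+:4](/C)[O-:3].CN(C)[CH:5]=[CH2:6]>>CC(=O)[C@H:7]1[N:4](C)[O:3][C@@H:5](N(C)C)[CH2:6]1`, place an acetyl group and a hydrogen on C7, which is double-bonded to N4. N4 carries a methyl group and O3, with a formal positive charge on N4 and a formal negative charge on O3. In the other molecule, a dimethylamino group sits on C5, and C6 is a plain methylene end.

The step drawn here, read from left to right, is a 1,3-dipolar cycloaddition of a nitrone to an alkene.

The new bonds are C7-C6 and O3-C5, while C7-N4 and C6-C5 each drop to a single bond. The ring of the product, as drawn, holds five atoms: C7, N4, O3, C5 and C6. The transition state discussed here is the exo one, with the carbonyl group on C7 s-trans.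

From the structures, the forecaster reasoned that the acetyl group would pull electron density out of the nitrone and make C7 electrophilic. It reasoned that the dimethylamino group would push density onto C6. The forecaster expected C7-C6 to be well ahead of O3-C5 at the transition state. The forecaster expected charge to pass from the alkene to the nitrone, and that transfer should lower the barrier. For the overall energy change, the forecaster reasoned that two pi bonds giving way to two sigma bonds should make the step strongly downhill. It expected the lost conjugation in both partners to take some of this back.

The setting, unless another is named: electronic energy, ωB97M-V/def2-TZVP//B3LYP-D3(BJ)/def2-SVP, the gas phase, with a barrier measured from the separated molecules.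

The calculation arrives at a barrier that comes to 10.9 kcal/mol in electronic energy above the separated molecules at ωB97M-V/def2-TZVP//B3LYP-D3(BJ)/def2-SVP in the gas phase. The blind forecast of 9.0 kcal/mol for the barrier in electronic energy above the separated molecules at ωB97M-V/def2-TZVP//B3LYP-D3(BJ)/def2-SVP in the gas phase came out 1.9 kcal/mol too low, which counts as a hit.

Turning to the level of theory, one set of structures, the saddle point and the minima on both sides as optimised at B3LYP-D3(BJ)/def2-SVP, gives a barrier in electronic energy above the separated molecules in the gas phase of 5.9 kcal/mol at B3LYP-D3(BJ)/def2-SVP, 15.4 kcal/mol at B3LYP/6-31G(d), 12.3 kcal/mol at ωB97X-D/def2-TZVP and 10.9 kcal/mol at ωB97M-V/def2-TZVP. Measured against the geometry's own level, from B3LYP-D3(BJ)/def2-SVP to B3LYP/6-31G(d)//B3LYP-D3(BJ)/def2-SVP the barrier, counted from the separated molecules, rises by 9.5 kcal/mol; both barriers are in electronic energy in the gas phase. In a second comparison, from B3LYP-D3(BJ)/def2-SVP to ωB97X-D/def2-TZVP//B3LYP-D3(BJ)/def2-SVP the barrier, counted from the separated molecules, rises by 6.4 kcal/mol; both barriers are in electronic energy in the gas phase.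

The step ends in the closed ring. The path shows a reaction energy that comes to -27.7 kcal/mol in electronic energy between the minima at the two ends of the path at ωB97M-V/def2-TZVP//B3LYP-D3(BJ)/def2-SVP in the gas phase. It also shows a reaction energy that comes to -18.2 kcal/mol in electronic energy between the minima at the two ends of the path at B3LYP-D3(BJ)/def2-SVP in the gas phase. The step has a reaction energy that comes to -33.9 kcal/mol in electronic energy between the separate, relaxed molecules of the two sides at ωB97M-V/def2-TZVP//B3LYP-D3(BJ)/def2-SVP in the gas phase. The blind forecast of -32.0 kcal/mol for the reaction energy in electronic energy between the separate, relaxed molecules of the two sides at ωB97M-V/def2-TZVP//B3LYP-D3(BJ)/def2-SVP in the gas phase came out 1.9 kcal/mol too high, which counts as a hit.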